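The bonds to make and break can be read straight from the drawn reaction, `Br[C:3]([CH:2]=[CH2:1])=[CH2:8].Fc1cc(F)cc([CH:4]=[O:9])c1>>Fc1cc(F)cc([C@H:4]2[CH2:8][C:3](Br)=[CH:2][CH2:1][O:9]2)c1`. Two bonds form: C8-C4 joins the methylene end next to the bromine-bearing C3 to the aldehyde carbon, and C1-O9 joins the other methylene end to the aldehyde oxygen. No bond breaks outright. C4-O9 drops to a single bond, C8-C3 drops to a single bond, C2-C1 drops to a single bond, and C3-C2 rises to a double bond. The bromine stays on C3 and the difluorophenyl group stays on C4. The product is a six-membered ring holding one oxygen. The step drawn here, read from left to right, is a hetero-Diels-Alder reaction of a diene with a heterodienophile.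

At the saddle point the reacting atoms form a ring of six atoms, and the shape is exo. That saddle point and the minima on both sides were optimised at B3LYP-D3(BJ)/def2-SVP, and every other level here is a single point on those same geometries.

For anyone planning this reaction, the practical question is how much the barrier depends on the level chosen. What does a change of basis set do to it? What does a change of functional do? The level is B3LYP-D3(BJ)/def2-SVP in the gas phase, the energies are given in electronic energy and a barrier is counted from the separated molecules, unless something else is named.

Taking the basis set on its own, set against B3LYP-D3(BJ)/def2-SVP, B3LYP-D3(BJ)/def2-TZVP//B3LYP-D3(BJ)/def2-SVP raises the barrier, counted from the separated molecules, by 3.2 kcal/mol; both barriers are in electronic energy in the gas phase. Both functional and basis set differ at the next level, and set against B3LYP-D3(BJ)/def2-SVP, M06-2X/def2-TZVP//B3LYP-D3(BJ)/def2-SVP raises the barrier, counted from the separated molecules, by 5.0 kcal/mol; both barriers are in electronic energy in the gas phase. Back on the basis set of the geometry, set against B3LYP-D3(BJ)/def2-SVP, PBE0-D3(BJ)/def2-SVP//B3LYP-D3(BJ)/def2-SVP lowers the barrier, counted from the separated molecules, by 2.1 kcal/mol; both barriers are in electronic energy in the gas phase. Still on that basis set, set against B3LYP-D3(BJ)/def2-SVP, ωB97X-D/def2-SVP//B3LYP-D3(BJ)/def2-SVP raises the barrier, counted from the separated molecules, by 3.4 kcal/mol; both barriers are in electronic energy in the gas phase.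

Now the barriers themselves, in that same order of levels, with the geometry's own level at the head. On the geometries optimised at B3LYP-D3(BJ)/def2-SVP, the saddle point's and those of the minima on both sides, the barrier in electronic energy above the separated molecules in the gas phase comes to 19.7 kcal/mol at B3LYP-D3(BJ)/def2-SVP, 22.9 kcal/mol at B3LYP-D3(BJ)/def2-TZVP, 24.7 kcal/mol at M06-2X/def2-TZVP, 17.6 kcal/mol at PBE0-D3(BJ)/def2-SVP and 23.1 kcal/mol at ωB97X-D/def2-SVP.

The other end of the step poses its own question: where does the product lie against the two starting molecules at each of these levels? At the level of the geometry, the step has a reaction energy of -25.0 kcal/mol between the separate, relaxed molecules of the two sides, in electronic energy at B3LYP-D3(BJ)/def2-SVP in the gas phase. Taking the basis set on its own again, the step shows a reaction energy of -18.7 kcal/mol between the separate, relaxed molecules of the two sides, in electronic energy at B3LYP-D3(BJ)/def2-TZVP//B3LYP-D3(BJ)/def2-SVP in the gas phase. The next level, with both functional and basis set changed, gives a reaction energy of -26.9 kcal/mol between the separate, relaxed molecules of the two sides, in electronic energy at M06-2X/def2-TZVP//B3LYP-D3(BJ)/def2-SVP in the gas phase. Back on the basis set of the geometry, the step has a reaction energy of -34.0 kcal/mol between the separate, relaxed molecules of the two sides, in electronic energy at PBE0-D3(BJ)/def2-SVP//B3LYP-D3(BJ)/def2-SVP in the gas phase. Still on that basis set, the step shows a reaction energy of -31.4 kcal/mol between the separate, relaxed molecules of the two sides, in electronic energy at ωB97X-D/def2-SVP//B3LYP-D3(BJ)/def2-SVP in the gas phase.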